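How different is the computed barrier of this step between two kinds of calculation, and what do I allow for on a next step like it?

Look at the groups as drawn in `N#C[C:6]1=[N:3][C:4](=O)[NH:5]C1>>N#C[C:6]1([N:3]=[C:4]=O)C[NH:5]1`: a cyano group sits on C6, a carbonyl oxygen on C4, a hydrogen on N5, and a methylene carbon stands next to both C6 and N5.

A class here gathers steps in which the same bonds change; in this step a carbon-nitrogen bond forms, a carbon-nitrogen bond breaks, a carbon-nitrogen single bond becomes a double bond and a carbon-nitrogen double bond becomes a single bond; its fellow members are steps that start from one molecule, from a public data set, recomputed here. The sorting looks at the changing bonds and at which of them share an atom, at nothing beyond in the molecule; the members hold up to 10 non-hydrogen atoms.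

The reactant is a five-membered ring running from C6 to N3, C4 and N5, and through the methylene carbon to C6 again. It holds a double bond from C6 to N3 and single bonds from N3 to C4 and from C4 to N5, so the carbonyl carbon C4 stands between the two ring nitrogens. In the step a new bond N5-C6 forms, and N5-C4 breaks. C6-N3 drops to a single bond, and C4-N3 rises to a double bond. At the saddle point the reacting atoms N3, C4, N5 and C6 form a ring of four atoms. The product holds a new three-membered ring of C6, N5 and the methylene carbon. C6 now bears the cyano group and an isocyanate group through N3, and C4 has a double bond to N3 and a double bond to its oxygen.

Electronic energies in the gas phase, barriers from the minimum at the reactant end of the path; both levels on geometries from B3LYP-D3(BJ)/def2-SVP. From M06-2X/def2-TZVP to ωB97M-V/def2-TZVP this step's barrier goes from 71.2 kcal/mol to 70.9 kcal/mol: by -0.3 kcal/mol. Its class, 116 steps computed alike, has a median of -1.6 kcal/mol for that change, with eight of ten from -2.4 kcal/mol to -0.6 kcal/mol: this step lies over the upper end of that span. For a next step computed alike expect the barrier at ωB97M-V/def2-TZVP within 1.0 kcal/mol of its barrier at M06-2X/def2-TZVP plus the class's median: of the steps counted, eight of ten or more bear that out. Left as it stands, this step's 71.2 kcal/mol at M06-2X/def2-TZVP lies 0.3 kcal/mol from its barrier at ωB97M-V/def2-TZVP; the class's median added gives a sum of 69.6 kcal/mol, 1.3 kcal/mol away: outside the allowance; for this one step adding the median widens the miss. This step is one of the 116 steps counted.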